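`COC(=O)Oc1cc[c:2]([O:3]/[C:7](C)=[N:5]/C)cc1>>COC(=O)Oc1cc[c:2]([N:5](C)[C:7](C)=[O:3])cc1`

`C/[N:5]=[C:7](\C)[O:3][c:2]1ccccc1>>C[N:5]([C:7](C)=[O:3])[c:2]1ccccc1`

The two reactions shown share their class: either one, taken from left to right as drawn, is a Chapman rearrangement.

One group separates the two reactions: the ring carbon that bears a methoxycarbonyloxy group in the methoxycarbonyloxy member bears a hydrogen in the hydrogen member. On the left-hand side of each reaction stands an aryl imidate. Its ring carbon C2 is bonded to O3, O3 is bonded to C7, and C7, which carries a methyl group, is joined by a double bond to N5, which carries a methyl group of its own. On the right-hand side stands a tertiary amide, in which N5 bears the aryl ring, its methyl group and the acetyl carbon C7. In both members, C2-N5 forms and C2-O3 breaks, so the ring carbon exchanges its oxygen partner for a nitrogen partner. O3-C7 rises to a double bond, and C7-N5 drops to a single bond. The changed group stands further off from these atoms, on the left-hand side and the right-hand side alike. In the methoxycarbonyloxy member, its ring-bound oxygen is attached to the carbon para to C2, three ring bonds from C2. That ring carbon is four bonds from O3 on the left-hand side and four bonds from N5 on the right-hand side.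

A reaction energy is, for both members, the difference between the reactant and the product, each at its lowest located minimum, left-hand side subtracted from right-hand side; gas phase and electronic energy are common to the four reaction energies; two reaction energies within 1.0 kcal/mol of each other are too close to call; otherwise the more negative one is named as the lower; at neither level is a structure relaxed again: reactants and products stand as optimised at B3LYP-D3(BJ)/def2-SVP.

At M06-2X/def2-TZVP the methoxycarbonyloxy member shows a reaction energy of -17.5 kcal/mol, the hydrogen member one of -19.0 kcal/mol: the hydrogen member is lower in reaction energy by 1.5 kcal/mol.

Taken at ωB97M-V/def2-TZVP, the reaction energy is -17.9 kcal/mol in the methoxycarbonyloxy member's case and -20.1 kcal/mol in the hydrogen member's: the hydrogen member is lower in reaction energy by 2.2 kcal/mol.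

The hydrogen member's reaction energy less the methoxycarbonyloxy member's equals the energy of an exchange on paper, in which the hydrogen member's reaction runs forwards and the methoxycarbonyloxy member's backwards.

As the level changes, the methoxycarbonyloxy member's reaction energy shifts by -0.4 kcal/mol, the hydrogen member's by -1.1 kcal/mol; that takes the difference from -1.5 kcal/mol to -2.2 kcal/mol: a change of 0.7 kcal/mol.

Within the class (178 counted pairs from 132 reactions), a reaction energy shifts by 1.2 kcal/mol in the median, a difference by 0.1 kcal/mol (sizes only); eight in ten differences change by 0.4 kcal/mol at most; of 67 pairs with a lower member at M06-2X/def2-TZVP, that member is still the lower at ωB97M-V/def2-TZVP in 57, the other one in none, and the call is too close in 10; that count includes this pair.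

If a further pair from the class is to be judged, the difference at M06-2X/def2-TZVP is kept as the estimate at ωB97M-V/def2-TZVP, with 0.4 kcal/mol either way covering eight cases out of ten; in 57 of the 67 ranked pairs the lower member stays the same; single reaction energies are shifted at least twice as much, 1.2 kcal/mol against 0.1 kcal/mol in the median; the counts compare one setting with the other and give no verdict on either level.

The rule, applied to this pair, misses by 0.7 kcal/mol, outside the 0.4 kcal/mol allowed; and the hydrogen member keeps the lower reaction energy from M06-2X/def2-TZVP to ωB97M-V/def2-TZVP.

How often such an estimate holds was counted on some computed cases of the class; for further cases it may hold less often.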